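Here is the step as drawn: `[CH:6]#[N+:1][S-:4].CC(C)OC(=O)[CH:5]=[CH2:2]>>CC(C)OC(=O)[C@H:5]1[CH:6]=[N:1][S:4][CH2:2]1`. On the left-hand partner, C6 carries one hydrogen and is triple-bonded to N1, N1 has the positive charge, and S4 at the other end has the negative one. In the alkene, C5 carries the isopropyl ester group and C2 is a bare methylene end.

The step drawn here, read from left to right, is a 1,3-dipolar cycloaddition of a nitrile sulfide to an alkene.

Two bonds form, C6-C5 and S4-C2, and the product is a five-membered ring of C5, C6, N1, S4 and C2, with the ester group still on C5. C5-C2 drops to a single bond, and C6-N1 is drawn as a double bond on the right. The saddle point and the minima on both sides were optimised at B3LYP-D3(BJ)/def2-SVP in the gas phase, and every other level below is a single point on those geometries. The saddle point has the s-trans shape: the oxygen of the carbonyl group on C5 lies on the side of its bond to C5 away from the double bond C5-C2.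

A synthetic chemist wants a barrier to plan with, and the questions are plain. How high is the barrier at the level of the geometry? What does each other level give for this one saddle point? How far apart do the figures lie, and what of the reaction energy?

A word on the figures first: unless something else is named, an energy here is an electronic energy at B3LYP-D3(BJ)/def2-SVP in the gas phase, and a barrier is counted from the separated molecules. The saddle point of this step comes out with a 0.8 kcal/mol barrier in electronic energy above the separated molecules at B3LYP-D3(BJ)/def2-SVP in the gas phase. A second figure for it is an 8.7 kcal/mol barrier in electronic energy above the complex of the two partners at B3LYP-D3(BJ)/def2-SVP in the gas phase. Counted from the complex of the two partners the barrier in electronic energy at B3LYP-D3(BJ)/def2-SVP in the gas phase is 7.9 kcal/mol higher than counted from the separated molecules. Keep basis-set superposition in mind: with a double-zeta basis, partners that sit close use each other's basis functions, so the complex and the saddle point both come out a few kcal/mol too low relative to the separated molecules.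

Now the other levels. The first differs in its basis set, and on this saddle point it gives a 0.7 kcal/mol barrier in electronic energy above the separated molecules at B3LYP-D3(BJ)/6-31G(d)//B3LYP-D3(BJ)/def2-SVP in the gas phase. Its second figure is an 8.2 kcal/mol barrier in electronic energy above the complex of the two partners at B3LYP-D3(BJ)/6-31G(d)//B3LYP-D3(BJ)/def2-SVP in the gas phase. The last level brings a functional and a basis set of its own, and there the calculation finds a 6.5 kcal/mol barrier in electronic energy above the separated molecules at ωB97X-D/def2-TZVP//B3LYP-D3(BJ)/def2-SVP in the gas phase.

Now the reaction energies, for the ring on the right against the two molecules on the left. The level of the geometry gives a reaction energy of -45.1 kcal/mol in electronic energy between the separate, relaxed molecules of the two sides at B3LYP-D3(BJ)/def2-SVP in the gas phase. The first single point comes to a reaction energy of -47.3 kcal/mol in electronic energy between the separate, relaxed molecules of the two sides at B3LYP-D3(BJ)/6-31G(d)//B3LYP-D3(BJ)/def2-SVP in the gas phase. The last level ends at a reaction energy of -50.0 kcal/mol in electronic energy between the separate, relaxed molecules of the two sides at ωB97X-D/def2-TZVP//B3LYP-D3(BJ)/def2-SVP in the gas phase.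

How far does the barrier differ from level to level? Set against B3LYP-D3(BJ)/def2-SVP, B3LYP-D3(BJ)/6-31G(d)//B3LYP-D3(BJ)/def2-SVP moves the barrier, counted from the separated molecules, by 0.1 kcal/mol, which counts as about the same, both in electronic energy in the gas phase. And set against B3LYP-D3(BJ)/def2-SVP, ωB97X-D/def2-TZVP//B3LYP-D3(BJ)/def2-SVP raises the barrier, counted from the separated molecules, by 5.7 kcal/mol, both in electronic energy in the gas phase.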